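A first look at `C[S@@:2](=[O:5])[C:3]1(c2ccc(C#N)cc2)CC[CH2:7]1>>C[S:2][OH:5].N#Cc1ccc([C:3]2=[CH:7]CC2)cc1` lands on O5, double-bonded to S2, and on H7, carried by C7, the ring neighbour of the C3 that holds the sulfur. The step drawn here, read from left to right, is a sulfoxide syn elimination. S2 also carries a methyl group. The carbon ring of the reactant has four members and bears a cyanophenyl group. Read from the drawing, H7-O5 forms, H7-C7 and C3-S2 break, S2-O5 drops to a single bond, and C7-C3 rises to a double bond.

The forecaster reasoned that O5 would pull H7 off C7 as the C3-S2 bond broke, through one compact cyclic array. It argued that the barrier would mainly reflect two costs: stretching the carbon-sulfur bond and carrying the hydrogen across that tight array. The aryl group on C3 was thought to weaken the carbon-sulfur bond and to ease its breaking. The forecaster judged that the cyano group would neither help much nor hurt much. It reasoned that a double bond inside the four-membered ring would add cost as it formed, and that the ring would make the syn geometry slightly less favourable than in an open chain. It concluded that these factors would push the barrier up on balance. For the transition state, the forecaster expected a clearly stretched carbon-sulfur bond. It thought the hydrogen would sit roughly midway between carbon and oxygen, and that it would remain nearer to carbon. The forecaster concluded that the transition state would be central.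

Now the energies. Unless something else is named, an energy here is a free energy (low modes after Grimme, 1 atm) at ωB97X-D/def2-TZVP on geometries from B3LYP-D3(BJ)/def2-SVP in the gas phase and a barrier is counted from the minimum at the reactant end of the path. For the balance of the step, the calculation gives a 9.7 kcal/mol reaction energy at ωB97X-D/def2-TZVP//B3LYP-D3(BJ)/def2-SVP in the gas phase, in free energy (low modes after Grimme, 1 atm), between the minima at the two ends of the path. The climb to the transition state comes out as a barrier of 31.2 kcal/mol at ωB97X-D/def2-TZVP//B3LYP-D3(BJ)/def2-SVP in the gas phase, in free energy (low modes after Grimme, 1 atm), above the minimum at the reactant end of the path. The blind forecast of 31.0 kcal/mol for the barrier in free energy (low modes after Grimme, 1 atm) above the minimum at the reactant end of the path at ωB97X-D/def2-TZVP//B3LYP-D3(BJ)/def2-SVP in the gas phase proved 0.2 kcal/mol too low, which counts as a hit.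

The geometry comes next, beginning with the bond to sulfur. C3-S2 starts from a C3-S2 distance of 1.90 Å at the reactant end of the path and arrives at a C3-S2 distance of 2.60 Å at the transition state. The forecast of 2.35 Å for C3-S2 proved 0.25 Å too short. On the oxygen side, the product end of the path has an H7-O5 distance of 0.98 Å at the product end of the path, and the optimised saddle structure has an H7-O5 distance of 1.31 Å at the transition state. The forecast of 1.30 Å for H7-O5 proved 0.01 Å too short, which counts as a hit. The bond from H7 to C7 shows an H7-C7 distance of 1.10 Å at the reactant end of the path and then an H7-C7 distance of 1.30 Å at the transition state. The same structure also has an angle H7-C7-C3-S2 of 3° at the transition state.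

Bond orders and charges are the remaining measures, and by bond order is meant the Wiberg bond order in the IAO basis, by charge the IAO charge, at B3LYP-D3(BJ)/def2-SVP. Around the hydrogen and in the ring, the computed structure has a bond order of 0.38 for H7-O5 at the transition state and a bond order of 1.29 for C7-C3. The bond order of H7-C7 at the transition state, 0.50, is larger than that of C3-S2, 0.28. Among the charges, the sequence for sulfur runs from S2 with a charge of 1.03 e at the reactant end of the path to S2 with a charge of 0.59 e at the transition state. For oxygen the pair is O5 with a charge of -0.87 e at the reactant end of the path and O5 with a charge of -0.68 e at the transition state. The migrating hydrogen appears as H7 with a charge of 0.13 e at the reactant end of the path and H7 with a charge of 0.23 e at the transition state.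

How far have the bonds come on the way to the products? H7-O5 has covered 46% of the way to its product bond order, and H7-C7 has covered 48% of the way to its product bond order. At the transition state, H7-C7 and H7-O5 are about equally far along. For the bond to sulfur, C3-S2 has covered 65% of the way to its product bond order at the transition state. Across the set, the three forming and breaking bonds have made 53% of their change in bond order on average. The calculation also assigns a synchronicity of 0.89 at the transition state. Along the path the bonds change in one stage. The blind forecast that the transition state would be central holds: the saddle point is central.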